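`C[C:2]1(C)[CH:7]=[CH:4][C:1](c2ccccc2)=[CH:3][S:6]1>>C[C:2](C)=[CH:7]/[CH:4]=[C:1](/c1ccccc1)[CH:3]=[S:6]`

`CC[C:1]1=[CH:3][S:6][C:2](C)(C)[CH:7]=[CH:4]1>>CC/[C:1]([CH:3]=[S:6])=[CH:4]/[CH:7]=[C:2](C)C`

The pair shown is made of two reactions of a single class: from left to right as drawn, a six-electron ring opening of a 2H-thiopyran, in which the bond from sulfur to the saturated ring carbon breaks, to an open-chain thiocarbonyl compound with a cis middle double bond each time.

Both reactions share one labelled frame: the phenyl member and the ethyl member each have, on the left-hand side, a six-membered ring of one sulfur atom and five carbon atoms. In that ring S6 is bonded to C2 and C3, C2 carries two methyl groups and is bonded to C7, and double bonds stand at C7-C4 and C1-C3. On the right-hand side of each reaction stands an open chain, with S6 at one end and the dimethyl-substituted C2 at the other. The bond S6-C2 breaks, and the chain ends are left unjoined. S6-C3, C2-C7 and C4-C1 each rise to a double bond; C7-C4 and C1-C3 each drop to a single bond. The one group changed is the group on C1: phenyl in the phenyl member, ethyl in the ethyl member. C1 is itself an atom whose bonds change, and the group sits directly on it on both sides. On the left-hand side C1 is a ring carbon between C4 and C3; on the right-hand side it is a chain carbon between the same two atoms.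

Two reaction energies within 1.0 kcal/mol of each other are too close to call; otherwise the more negative one is named as the lower; the four reaction energies are electronic energies, computed at B3LYP-D3(BJ)/def2-SVP; both reaction energies are defined alike: the difference between the reactant and the product, each at its lowest located minimum, with the left-hand side subtracted; in the solvent model no structure is relaxed again: reactants and products stand as optimised in the gas phase.

The phenyl member has a reaction energy of 13.4 kcal/mol in the gas phase, the ethyl member one of 10.5 kcal/mol; the difference comes to 2.9 kcal/mol, and the lower value belongs to the ethyl member.

For the reaction energy in a conductor-like polarizable continuum model of acetonitrile the calculation returns 10.9 kcal/mol for the phenyl member and 8.4 kcal/mol for the ethyl member; the difference comes to 2.5 kcal/mol, and the lower value belongs to the ethyl member.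

Subtracting the phenyl member's reaction energy from the ethyl member's gives the energy of a formal exchange: the ethyl member's reaction forwards, the phenyl member's backwards.

The step from the gas phase to the conductor-like model of acetonitrile changes the reaction energy of the phenyl member by -2.5 kcal/mol and that of the ethyl member by -2.1 kcal/mol; the difference was -2.9 kcal/mol and becomes -2.5 kcal/mol: a change of 0.4 kcal/mol.

Within the class (222 counted pairs from 205 reactions), 0.6 kcal/mol is the median size of a difference's change, 1.5 kcal/mol that of a reaction energy's shift; in eight pairs out of ten the change is 1.3 kcal/mol or less; ranking is possible in the gas phase for 181 pairs: in the conductor-like model of acetonitrile the ranking comes out the same in 173, opposite in none, too close to call in 8; this pair was itself counted.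

Looking ahead to the next pair of this class, the difference in the conductor-like model of acetonitrile can be put equal to the one in the gas phase, a rule that is off by 1.3 kcal/mol or less eight times out of ten; in 173 of the 181 ranked pairs the lower member stays the same; single reaction energies are shifted at least twice as much, 1.5 kcal/mol against 0.6 kcal/mol in the median; whether the continuum model is right in itself, these counts do not say.

This pair: a change of 0.4 kcal/mol in the difference, within the 1.3 kcal/mol that covers eight pairs in ten; in the gas phase as in the conductor-like model of acetonitrile, the lower reaction energy belongs to the ethyl member.

How often such an estimate holds was counted on some computed cases of the class; for further cases it may hold less often.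

The gas-phase reaction energies are better taken from ωB97M-V/def2-TZVP, which on the same geometries gives +19.7 kcal/mol for the phenyl member and +17.5 kcal/mol for the ethyl member.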